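`C[S:2][O:7][C@H:4](C)[C:9]#[C:3]C(F)(F)F`

S2 carries a methyl group and is bonded to O7. O7 is joined to C4, a stereocentre with a methyl group and a hydrogen. C4 stands next to C9, one end of a carbon-carbon triple bond, and C3 at the other end of that triple bond carries a trifluoromethyl group. The step as drawn is `C[S:2][O:7][C@H:4](C)[C:9]#[C:3]C(F)(F)F>>C[S@@:2](=[O:7])[C:3](C(F)(F)F)=[C:9]=[CH:4]C`.

As drawn, from left to right, this step is a [2,3]-sigmatropic rearrangement of a propargylic sulfenate to an allenyl sulfoxide.

Which bonds change between the two sides? C3-S2 forms and C4-O7 breaks. O7-S2 rises to a double bond, and C9-C4 rises to a double bond. C3-C9, a triple bond in the reactant, is a double bond in the product, where C3, C9 and C4 make up the allene. At the saddle point the reacting atoms S2, O7, C4, C9 and C3 form a ring of five atoms.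

Where do the geometries come from? The saddle point and the minima on both sides were optimised at B3LYP-D3(BJ)/def2-SVP, and each other level is a single point on those geometries. Unless something else is named, barriers are counted from the reactant at its lowest located minimum and given in electronic energy, in the gas phase, at B3LYP-D3(BJ)/def2-SVP.

What does each other level do to the barrier? Begin with a change of basis set alone: set against B3LYP-D3(BJ)/def2-SVP, B3LYP-D3(BJ)/def2-TZVP//B3LYP-D3(BJ)/def2-SVP lowers the barrier, counted from the reactant at its lowest located minimum, by 4.9 kcal/mol; both barriers are in electronic energy in the gas phase.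

Now the basis set stays and the functional changes. For one such level, set against B3LYP-D3(BJ)/def2-SVP, PBE0-D3(BJ)/def2-SVP//B3LYP-D3(BJ)/def2-SVP lowers the barrier, counted from the reactant at its lowest located minimum, by 1.4 kcal/mol; both barriers are in electronic energy in the gas phase. For a second, set against B3LYP-D3(BJ)/def2-SVP, ωB97X-D/def2-SVP//B3LYP-D3(BJ)/def2-SVP raises the barrier, counted from the reactant at its lowest located minimum, by 4.1 kcal/mol; both barriers are in electronic energy in the gas phase. The remaining level differs in both functional and basis set: set against B3LYP-D3(BJ)/def2-SVP, M06-2X/6-311+G(d,p)//B3LYP-D3(BJ)/def2-SVP raises the barrier, counted from the reactant at its lowest located minimum, by 3.1 kcal/mol; both barriers are in electronic energy in the gas phase.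

How high, then, is the barrier itself at each level? The calculation gives a 17.4 kcal/mol barrier in electronic energy above the reactant at its lowest located minimum at B3LYP-D3(BJ)/def2-SVP in the gas phase as the starting value. With the change of basis set, the step has a 12.5 kcal/mol barrier in electronic energy above the reactant at its lowest located minimum at B3LYP-D3(BJ)/def2-TZVP//B3LYP-D3(BJ)/def2-SVP in the gas phase. The first change of functional brings a 16.0 kcal/mol barrier in electronic energy above the reactant at its lowest located minimum at PBE0-D3(BJ)/def2-SVP//B3LYP-D3(BJ)/def2-SVP in the gas phase. The second brings a 21.5 kcal/mol barrier in electronic energy above the reactant at its lowest located minimum at ωB97X-D/def2-SVP//B3LYP-D3(BJ)/def2-SVP in the gas phase. The level that differs in both has a 20.5 kcal/mol barrier in electronic energy above the reactant at its lowest located minimum at M06-2X/6-311+G(d,p)//B3LYP-D3(BJ)/def2-SVP in the gas phase.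

And how do the two ends of the step lie against each other? The starting value here is a 3.7 kcal/mol reaction energy in electronic energy between the reactant and the product, each at its lowest located minimum at B3LYP-D3(BJ)/def2-SVP in the gas phase. The change of basis set brings a -8.9 kcal/mol reaction energy in electronic energy between the reactant and the product, each at its lowest located minimum at B3LYP-D3(BJ)/def2-TZVP//B3LYP-D3(BJ)/def2-SVP in the gas phase. The first change of functional brings a 2.2 kcal/mol reaction energy in electronic energy between the reactant and the product, each at its lowest located minimum at PBE0-D3(BJ)/def2-SVP//B3LYP-D3(BJ)/def2-SVP in the gas phase. The second brings a 5.9 kcal/mol reaction energy in electronic energy between the reactant and the product, each at its lowest located minimum at ωB97X-D/def2-SVP//B3LYP-D3(BJ)/def2-SVP in the gas phase. The level that differs in both has a 5.7 kcal/mol reaction energy in electronic energy between the reactant and the product, each at its lowest located minimum at M06-2X/6-311+G(d,p)//B3LYP-D3(BJ)/def2-SVP in the gas phase. Outside that comparison, ωB97M-V/def2-TZVP, which benchmarks usually find more accurate, gives this step a barrier of 15.9 kcal/mol and a reaction energy of -5.2 kcal/mol on the same geometries. In electronic energy the step is therefore downhill, not uphill.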